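Let us begin with what the forecaster could see: the structures, the bonds that change, the level and the medium. It saw no number from the calculation. We put the same step on the board: `C[S@@:7](=[O:4])[C:3]1(C)CCCCC[CH2:9]1>>C[S:7][OH:4].C[C:3]1=[CH:9]CCCCC1`.

Reading the left side, S7 carries a methyl group, O4 and the ring carbon C3. C3 also bears a methyl group, and the carbocycle has seven ring atoms. C9 is the ring neighbour of C3, and it holds H9. On the right, the small product has the methyl group on S7 and the former H9 on O4, and the other product has a double bond between C3 and C9. So H9-O4 forms, H9-C9 breaks, C3-S7 breaks, S7-O4 drops to a single bond and C9-C3 rises to a double bond.

The step drawn here, read from left to right, is a sulfoxide syn elimination.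

The forecaster pictured O4 reaching back for H9 while C3-S7 would break, in a cyclic arrangement of S7, O4, H9, C9 and C3. Nothing else should be involved, so the barrier should be the cost of organising that arrangement and stretching the two breaking bonds. The forecaster argued that tertiary C3 should have a long and weak bond to S7. It expected the trisubstituted alkene taking shape to stabilise the partly formed double bond. It reasoned that the flexible ring should bring H9 syn to O4 cheaply. The forecaster concluded that these features should make the climb an easier one, and it guessed a single figure in free energy.

For the geometry, the forecaster expected a roughly synchronous change. C3-S7 should be stretched beyond its resting length, and the new H9-O4 bond should be partly formed with H9 still partly bound to C9. It guessed a length for each of the two bonds. The forecaster pictured that balance of partial bonds as neither reactant-like nor product-like, so the transition state should stand centrally on the path.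

Now we turn to the calculation. We fix the terms on the board: the level is PBE0-D3(BJ)/def2-TZVP//B3LYP-D3(BJ)/def2-SVP in the gas phase, the energies are given in free energy (low modes after Grimme, 1 atm) and a barrier is counted from the minimum at the reactant end of the path, unless something else is named.

Next, the height of the climb. The barrier in free energy (low modes after Grimme, 1 atm) above the minimum at the reactant end of the path in the gas phase, always with the saddle point and the minima on both sides as optimised at B3LYP-D3(BJ)/def2-SVP, comes to 16.1 kcal/mol at B3LYP-D3(BJ)/def2-SVP, 22.4 kcal/mol at B3LYP-D3(BJ)/def2-TZVP, 23.2 kcal/mol at M06-2X/6-311+G(d,p), 21.4 kcal/mol at ωB97X-D/def2-SVP and 24.7 kcal/mol at PBE0-D3(BJ)/def2-TZVP. The blind forecast of 26.0 kcal/mol for the barrier in free energy (low modes after Grimme, 1 atm) above the minimum at the reactant end of the path at PBE0-D3(BJ)/def2-TZVP//B3LYP-D3(BJ)/def2-SVP in the gas phase turned out 1.3 kcal/mol too high, which counts as a hit.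

For the whole step we write down a reaction energy that comes to 5.1 kcal/mol between the minima at the two ends of the path, in free energy (low modes after Grimme, 1 atm) at PBE0-D3(BJ)/def2-TZVP//B3LYP-D3(BJ)/def2-SVP in the gas phase. We can also ask what a continuum around the molecule does to the climb. At B3LYP-D3(BJ)/def2-SVP, in electronic energy, the SMD (solvation model based on density) continuum model of acetonitrile in place of the gas phase raises the barrier, counted from the reactant at its lowest located minimum, by 1.5 kcal/mol. At B3LYP-D3(BJ)/def2-SVP, in electronic energy, the SMD (solvation model based on density) continuum model of toluene in place of the gas phase moves the barrier, counted from the reactant at its lowest located minimum, by 0.5 kcal/mol: the two values count as about the same.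

Let us go to the saddle point, starting with the hydrogen in flight. The bond it leaves begins as H9-C9 measuring 1.10 Å at the reactant end of the path, and the optimised saddle point has H9-C9 measuring 1.29 Å at the transition state.

We look at the receiving side from the far end of the path, where we meet H9-O4 measuring 0.98 Å at the product end of the path. Back at the saddle point, the optimised structure has H9-O4 measuring 1.33 Å at the transition state. The forecast of 1.35 Å for H9-O4 turned out 0.02 Å too long, which counts as a hit.

The carbon-sulfur bond comes next. The path opens with C3-S7 measuring 1.92 Å at the reactant end of the path, and the saddle point has C3-S7 measuring 2.51 Å at the transition state. The forecast of 2.35 Å for C3-S7 turned out 0.16 Å too short.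

One more convention goes on the board: by bond order is meant the Wiberg bond order in the IAO basis, by charge the IAO charge, at B3LYP-D3(BJ)/def2-SVP.

Around the migrating hydrogen, the saddle point carries H9-C9 with a bond order of 0.51 at the transition state and H9-O4 with a bond order of 0.37. The heavy-atom frame carries C3-S7 with a bond order of 0.35 and C9-C3 with a bond order of 1.31. The bond order of H9-C9 at the transition state, 0.51, is larger than that of C3-S7, 0.35. Along the path H9-C9 and H9-O4 change together. At the transition state, H9-C9 and H9-O4 are about equally far along.

The charges on the sulfur and oxygen pair deserve a line too. The path opens with S7 with a charge of 0.99 e at the reactant end of the path and O4 with a charge of -0.87 e. The saddle point then has S7 with a charge of 0.58 e at the transition state and O4 with a charge of -0.71 e.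

Now we can ask how much of the journey each bond has made. H9-O4 has made 44% of its change in bond order. H9-C9 has made 46% of its change in bond order. C3-S7 has made 55% of its change in bond order. The three forming and breaking bonds have made 49% of their change in bond order on average, with a synchronicity of 0.93 at the transition state. The path runs in one stage. The blind forecast that the transition state would be central holds: this is a central transition state.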